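`CC[C:1](CC=O)([CH2:3]C)[S@@:2](C)=[O:9]`

The bonds H3-O9, to be made, and H3-C3 and C1-S2, to be broken, are the ones to find in `CC[C:1](CC=O)([CH2:3]C)[S@@:2](C)=[O:9]>>CC/[C:1](CC=O)=[CH:3]\C.C[S:2][OH:9]`. As drawn, from left to right, this step is a sulfoxide syn elimination. The reactant is a sulfoxide: sulfur S2 carries a methyl group, the oxygen O9 by a double bond, and the carbon C1. C1 has no hydrogen. Besides S2 it bears an ethyl group, a two-carbon arm ending in an aldehyde, and the methylene carbon C3, whose other neighbour is a methyl group. H3 is one of the two hydrogens on C3, the carbon next to the one that holds sulfur, and O9 is the atom on sulfur that takes it up. Two molecules come out. One is the unsaturated aldehyde `C/[CH:3]=[C:1](\CC)CC=O`, in which C3-C1 rises to a double bond; C3 has one hydrogen left, and its methyl group is drawn on the same side as the ethyl group on C1. The other is the sulfenic acid `C[S:2][OH:9]`, in which O9 bears the former H3 and is joined to S2 by a single bond. On geometries from B3LYP-D3(BJ)/def2-SVP throughout: electronic energies in the gas phase, with barriers from the reactant at its lowest located minimum. +5.3 kcal/mol: by so much this step's barrier moves from B3LYP-D3(BJ)/def2-SVP, 20.9 kcal/mol, to B3LYP-D3(BJ)/def2-TZVP, 26.2 kcal/mol. Among the 121 steps of its class computed alike the median move is +6.1 kcal/mol; between +5.0 kcal/mol and +7.2 kcal/mol lie eight of ten: this step lies inside that span. The B3LYP-D3(BJ)/def2-TZVP barrier of a next step computed alike is estimated from its B3LYP-D3(BJ)/def2-SVP barrier by adding the class's median, and 1.1 kcal/mol is the allowance: no fewer than eight of ten counted steps lay within the allowance. Left as they are, this step's two barriers are 5.3 kcal/mol apart; once the median is added the distance is 0.8 kcal/mol (the sum: 27.0 kcal/mol): within the allowance. The 121 steps counted include this step.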